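In `Cl[c:2]1nc[cH:8][n:7][n:3]1.C1COC(C[C:6]#[CH:9])O1>>Cl[c:2]1nc[cH:8][c:6](CC2OCCO2)[cH:9]1.[N:7]#[N:3]`, a chlorine sits on C2 of a six-membered ring with three nitrogens, and C2 has a ring nitrogen on each side: N3 and an unlabelled nitrogen. C8, across the ring from C2, bears a hydrogen and lies between N7 and an unlabelled ring carbon. In the alkyne, C9 is the terminal carbon and bears a hydrogen. Its triply bonded neighbour C6 bears a methylene group, and that methylene links it to a five-membered ring with two oxygens, at the ring carbon between those oxygens.

The step drawn here, read from left to right, is a Diels-Alder reaction of a triazine or pyridazine with an alkyne in which dinitrogen leaves in the same kinetic step.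

From the saddle point the path followed at this level leads down to the aromatic ring and dinitrogen and passes the bicyclic adduct's geometry without stopping at a minimum.

The reacting carbons of the triazine are C2 and C8, and N3 and N7 stand adjacent between them. C2-C9 forms, joining the chlorine-bearing carbon to the terminal alkyne carbon. C8-C6 forms, joining the hydrogen-bearing ring carbon to the alkyne carbon with the methylene substituent. C2-N3 breaks and N7-C8 breaks, and N3 and N7 leave as dinitrogen, `N#N`, drawn with a triple bond between the two atoms. The product `Cl[c:2]1[cH:9][c:6](CC2OCCO2)[cH:8]cn1` is a pyridine whose new six-membered ring holds the former alkyne carbons as neighbours: C2 now bears the chlorine and is bonded to C9, C9 bears its hydrogen, C6 bears the methylene group, and C8 bears its hydrogen.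

The geometries come from B3LYP-D3(BJ)/def2-SVP; the barriers, electronic energies in the gas phase, count from the separated molecules. 15.3 kcal/mol at B3LYP-D3(BJ)/def2-SVP, 20.5 kcal/mol at B3LYP-D3(BJ)/def2-TZVP: this step's barrier moves by +5.2 kcal/mol between the two. In its class 296 steps are computed alike, median move +3.5 kcal/mol; eight of ten moves range from +2.7 kcal/mol to +5.0 kcal/mol: this step lies over the upper end of that span. For a next step computed alike, put the B3LYP-D3(BJ)/def2-TZVP barrier at the B3LYP-D3(BJ)/def2-SVP barrier plus the class's median, allowance 1.5 kcal/mol: in eight of ten cases or more a counted step stayed within the allowance. Before anything is added, this step's two barriers stand 5.2 kcal/mol apart; adding the median gives 18.8 kcal/mol and leaves 1.7 kcal/mol: outside the allowance. This step does not belong to the 296 steps counted.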